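The groups around the reacting atoms can be read straight off the drawing: `C1CCC([C:8]2=[CH:6][CH:4]=[CH:1]C[CH2:5]2)C1>>C1CCC([C:8]2=[CH:5]C[CH2:1][CH:4]=[CH:6]2)C1`. On the left stands `[CH:4]1=[CH:1]C[CH2:5][C:8](C2CCCC2)=[CH:6]1`, a six-membered carbon ring with two double bonds joined by a single bond, and a cyclopentyl group attached to the ring. On the right stands `[CH:4]1=[CH:6][C:8](C2CCCC2)=[CH:5]C[CH2:1]1`, which has the same atoms and again a six-membered ring with two double bonds joined by a single bond. The cyclopentyl group is the one substituent in the molecule, and it sits on C8, which holds no hydrogen. Next to C8 on one side is C5, a methylene carbon that holds H5 and a second hydrogen. Next to C8 on the other side is C6, which holds one hydrogen, as do C4 and C1. An unlabelled methylene carbon closes the ring between C1 and C5. The cyclopentyl group therefore stands directly on one reacting atom, while C1, C4 and C6 carry hydrogen alone. C5 has the cyclopentyl group on its neighbour C8.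

As drawn, from left to right, this step is a [1,5]-sigmatropic hydrogen shift.

H5 starts on C5 and ends on C1: H5-C1 forms and H5-C5 breaks in the same step. The double bonds move along the chain of five labelled carbons that runs from C5 through C8, C6 and C4 to C1. C5-C8 rises to a double bond. C8-C6 drops to a single bond. C6-C4 rises to a double bond. C4-C1 drops to a single bond. The carbon skeleton stays as drawn, and the cyclopentyl group stays on C8. What changes at the substituted carbon is its place in the diene. On the left, C8 is an end carbon of the diene, doubly bonded to C6. On the right, C8 is an inner carbon of the diene, doubly bonded to C5 and singly bonded to C6. C5 is left with one hydrogen, and C1 has become the methylene carbon, holding the former H5 and the hydrogen it already had. The unlabelled methylene carbon stands between these two carbons on both sides of the arrow.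

Energies are electronic, at B3LYP-D3(BJ)/def2-SVP in the gas phase, counted from the minimum at the reactant end of the path; how far a bond has come means the share made of its change in Wiberg bond order between the path's two ends. This step's barrier is 44.0 kcal/mol and its reaction energy +0.5 kcal/mol. The saddle point has H5-C1 at 1.52 Å (bond order 0.43) and H5-C5 at 1.52 Å (bond order 0.44). On the mean the two forming and breaking bonds have come 50% of their way at the saddle point; the 508 steps of its class computed alike show a median of 49%, eight of ten between 47% and 51%: this step lies at the upper edge of that span. These steps split at their median reaction energy, -3.4 kcal/mol: the half with the lower reaction energies has its saddle points at a median of 49%, the other half at 50%: in this class the two halves do not part clearly; this step is of the half with the higher reaction energies. Three classes computed alike, in the order of their median reaction energies, each with that median and with the median of how far the bonds have come at its saddle points: a 1,3-dipolar cycloaddition of an azomethine ylide to an alkene, 258 steps: -43.0 kcal/mol, 27%; a [3,3]-sigmatropic rearrangement of an allylic cyanate or thiocyanate to an isocyanate or isothiocyanate, 162 steps: -29.8 kcal/mol, 38%; this step's class, 508 steps: -3.4 kcal/mol, 49%.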